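`CC(C)/[CH:7]=[CH:2]/C.FC(F)(F)[C:4](=[O:10])[O:9][OH:5]>>CC(C)[C@H:7]1[C@H:2](C)[O:5]1.FC(F)(F)[C:4]([OH:10])=[O:9]`

`CCOC(=O)/[CH:7]=[CH:2]/C.FC(F)(F)[C:4](=[O:10])[O:9][OH:5]>>CCOC(=O)[C@@H:7]1[C@@H:2](C)[O:5]1.FC(F)(F)[C:4]([OH:10])=[O:9]`

Each of the two reactions drawn here, read from left to right, is an epoxidation of an alkene by a peracid (the Prilezhaev reaction).

Single change between the two structures: the group on C7. The isopropyl member has an isopropyl group there, bonded through its branching carbon; the ethoxycarbonyl member has an ethyl ester group, bonded through its carbonyl carbon. C7 is one of the two alkene carbons, so the changed group sits directly on an atom that takes on a new bond. Everything else in the drawings is shared. The alkene has its double bond between C2 and C7, and C2 carries a methyl group and a hydrogen. The partner is trifluoroperacetic acid: a trifluoromethyl group on the carbonyl carbon C4, the carbonyl oxygen O10, and the peroxy oxygens O9 and O5, with H5 on O5. Three bonds form and two break. O5 is handed over to the alkene: C2-O5 and C7-O5 are the new bonds. O5-O9 breaks, which frees O5 from the acid. O5-H5 breaks as well, and H5 ends up on O10, the new bond being H5-O10. C2-C7 drops to a single bond. C4-O10 drops to a single bond and O9-C4 rises to a double bond, so O9 is now the carbonyl oxygen. The products are an epoxide, a three-membered ring of one oxygen and two carbons, carrying a methyl group and the changed group on its carbons, and trifluoroacetic acid.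

The level and the medium stay the same throughout: B3LYP-D3(BJ)/def2-SVP, in the gas phase; for either member a barrier is the height above the separated molecules; at 1.0 kcal/mol or less a gap counts as too close to call; the geometries come from B3LYP-D3(BJ)/def2-SVP for both kinds of energy, the harmonic frequencies from the same level; 298.15 K and 1 atm, ideal gas, are the conditions of the free energies; two freely moving molecules have become one body at the saddle point, which trades translation and rotation for vibration, and the free energy counts this trade where the electronic energy does not.

The barriers in electronic energy are 3.1 kcal/mol for the isopropyl member and 6.9 kcal/mol for the ethoxycarbonyl member; the isopropyl member's is the lower by 3.8 kcal/mol.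

For the isopropyl member the barrier in free energy is 14.4 kcal/mol, for the ethoxycarbonyl member it is 18.5 kcal/mol, a gap of 4.1 kcal/mol with the isopropyl member as the lower.

The change from electronic energy to free energy moves the isopropyl member's barrier by +11.3 kcal/mol and the ethoxycarbonyl member's by +11.6 kcal/mol; taken as the ethoxycarbonyl member's barrier less the isopropyl member's, the gap is +3.8 kcal/mol in electronic energy and +4.1 kcal/mol in free energy, a move of 0.3 kcal/mol.

With 551 pairs of 404 reactions of this class counted, 10.9 kcal/mol is the median size of a barrier's move and 0.3 kcal/mol that of a gap's; eight of ten gaps move by 0.8 kcal/mol or less; 390 of the pairs have a gap that is called in electronic energy: in free energy the order is kept in 361 of these, turned round in none and too close to call in 29; this pair is among those counted.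

Should a further pair of this class come up, what the gap is in electronic energy serves as the estimate in free energy, and 0.8 kcal/mol is what eight of ten keep within; a barrier by itself moves by 10.9 kcal/mol in the median, at least twice as far as a gap (0.3 kcal/mol); the 0.8 kcal/mol comes from the spread of the gaps' moves and holds nothing of the error of the harmonic treatment.

Here the gap moves by 0.3 kcal/mol and so lies within the 0.8 kcal/mol that eight of ten keep; the pair's order holds: the isopropyl member has the lower barrier in electronic energy and in free energy.

How often such an estimate holds was counted on some computed cases of the class; for further cases it may hold less often.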